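The forecaster's first thought on seeing `C[C:9](=O)[O:2]/[CH:7]=[CH:4]\[CH:8]=[N:3]\C1CCC1>>C[C:9](=O)[N:3](C1CCC1)/[CH:8]=[CH:4]\[CH:7]=[O:2]` was of an acetyl carbon that changes partners. On the left, C9 of the acetyl group is bonded to O2. O2 stands on C7, and a chain of three carbons, C7, C4 and C8, runs from there to the imine nitrogen N3, which carries the cyclobutyl ring. On the right, N3-C9 is the new bond and O2-C9 is lost. Along the chain, C7-O2 rises to a double bond, C8-C4 rises to a double bond, C4-C7 drops to a single bond and N3-C8 drops to a single bond. The methyl group of the acetyl unit and the cyclobutyl ring stay as they are in the drawing.

The step drawn here, read from left to right, is a 1,5-shift of an acyl group from oxygen to nitrogen.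

From these structures the forecaster reasoned that the lone pair of the imine nitrogen would attack the ester carbonyl at C9 while O2 departed. The forecaster argued that the electron pair of O2 would become the carbonyl of the new enal fragment, which should help it leave. The forecaster thought the cyclobutyl group no obstacle to the lone pair on its way to C9. The forecaster reasoned that bond making and bond breaking at one tetrahedral-like carbon would have to share a constrained cyclic arrangement. The two partial bonds should then be fairly balanced in length. The forecaster expected a central transition state. For the energy, the forecaster assumed that the barrier would be governed by a moderately nucleophilic nitrogen and a poor leaving oxygen. Help should come only from the favourable ring size and from conjugation stabilising the departing oxygen. The forecaster concluded with one figure for the barrier and one length for each of the two changing bonds.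

The calculation takes up the same structures. The path has a single stage. On the nitrogen side, the calculated path has an N3-C9 distance of 1.43 Å at the product end of the path and an N3-C9 distance of 1.87 Å at the transition state. The forecast of 1.95 Å for N3-C9 was 0.08 Å too long, which counts as a hit. Turning to the oxygen side, the optimised structures give an O2-C9 distance of 1.40 Å at the reactant end of the path and an O2-C9 distance of 1.58 Å at the transition state. The forecast of 1.90 Å for O2-C9 was 0.32 Å too long.

The energies come next. For all of them, what follows is free energy (low modes after Grimme, 1 M) at ωB97M-V/def2-TZVP on geometries from B3LYP-D3(BJ)/def2-SVP in the gas phase wherever nothing else is named, with each barrier counted from the minimum at the reactant end of the path. The step as a whole comes out with a reaction energy in free energy (low modes after Grimme, 1 M) between the minima at the two ends of the path at ωB97M-V/def2-TZVP//B3LYP-D3(BJ)/def2-SVP in the gas phase that comes to -10.0 kcal/mol. Continuum media bear on the climb as well. Going from the gas phase to a conductor-like polarizable continuum model of acetonitrile at B3LYP-D3(BJ)/def2-SVP, in electronic energy, lowers the barrier, counted from the reactant at its lowest located minimum, by 2.3 kcal/mol. Going from the gas phase to a conductor-like polarizable continuum model of toluene at B3LYP-D3(BJ)/def2-SVP, in electronic energy, lowers the barrier, counted from the reactant at its lowest located minimum, by 1.1 kcal/mol. For the barrier itself, back with the isolated molecule, on the geometries optimised at B3LYP-D3(BJ)/def2-SVP, the saddle point's and those of the minima on both sides, the barrier in free energy (low modes after Grimme, 1 M) above the minimum at the reactant end of the path in the gas phase comes to 6.0 kcal/mol at B3LYP-D3(BJ)/def2-SVP, 8.3 kcal/mol at M06-2X/6-31G(d), 8.6 kcal/mol at M06-2X/def2-TZVP, 4.5 kcal/mol at PBE0-D3(BJ)/def2-SVP and 8.0 kcal/mol at ωB97M-V/def2-TZVP. The blind forecast of 27.0 kcal/mol for the barrier in free energy (low modes after Grimme, 1 M) above the minimum at the reactant end of the path at ωB97M-V/def2-TZVP//B3LYP-D3(BJ)/def2-SVP in the gas phase was 19.0 kcal/mol too high.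

The look of the saddle point remains to be described. The charges are IAO charges and the bond orders are of Wiberg's kind, in the IAO basis, at B3LYP-D3(BJ)/def2-SVP. The two bonds at the acyl carbon appear in the optimised structure with a bond order of 0.45 for N3-C9 at the transition state and a bond order of 0.65 for O2-C9. Within the chain, the calculated structure has a bond order of 1.21 for C8-C4 and a bond order of 1.54 for C4-C7. At the two ends of that chain it has a bond order of 1.29 for C7-O2 and a bond order of 1.68 for N3-C8. The three atoms around the moving group start from N3 with a charge of -0.27 e at the reactant end of the path, O2 with a charge of -0.31 e and C9 with a charge of 0.54 e. The same three atoms then appear as N3 with a charge of -0.17 e at the transition state, O2 with a charge of -0.34 e and C9 with a charge of 0.51 e.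

How far have the two bonds come at the saddle point? N3-C9 stands at 41% of its change in bond order, and O2-C9 stands at 32% of its change in bond order. The two forming and breaking bonds have made 36% of their change in bond order on average. The blind forecast that the transition state would be central does not hold: the transition state is early.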